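Question: how does the four-membered ring of `NC1OC(O)O1` close from `O=CO` and `NC=O`, where on the path does the transition state lie, and how high is the barrier?

Read the drawn structures to begin with. In `N[CH:9]=[O:1]` the carbonyl carbon C9 carries an amino group and is doubly bonded to O1. In `O[CH:7]=[O:3]` the carbonyl carbon C7 carries a hydroxyl group and is doubly bonded to O3. In the product `N[CH:9]1[O:3][CH:7](O)[O:1]1` the four reacting atoms make up a ring of two carbons and two oxygens. Two bonds are new: C9-O3 forms and O1-C7 forms. Within each partner the carbonyl bond is given up: C9-O1 drops to a single bond, and C7-O3 drops to a single bond. The amino group stays on C9 and the hydroxyl group stays on C7.

What would one expect from these structures alone? The forecaster reasoned that a closure of two carbonyl groups to a small ring, with four electrons and no conjugation to help, should be very costly. It reasoned that the small ring would offer hardly any pull from the product side, so the barrier was expected to be very high. On the timing, the forecaster argued that the amino group should make O1 the most nucleophilic oxygen and C9 a poor electrophile. The forecaster thought that the hydroxyl group would donate less, so C7 should remain the more electrophilic carbon. O1 was therefore expected to attack C7 ahead of the closure of O3 onto C9. The forecaster pictured a single transition state but a path in two stages, an addition that would be followed by ring closure. The forecaster judged that such a transition state could resemble neither end closely, so it guessed a central position.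

Now along the path. Two conventions are needed: barriers are counted from the complex of the two partners; unless something else is named they are given in electronic energy, in the gas phase, at B3LYP-D3(BJ)/def2-SVP; and by bond order is meant the Wiberg bond order in the IAO basis.

Look at the two new carbon-oxygen contacts near the top of the climb: 51% into the stretch of the path in which the bonds change, the electronic energy at B3LYP-D3(BJ)/def2-SVP in the gas phase stands at 45.0 kcal/mol above the complex of the two partners; C9-O3 is 1.95 Å long (bond order 0.28), O1-C7 is 1.70 Å long (0.49). The location of the saddle point comes next, and the transition state lies at 56% of the stretch of the path in which the bonds change. On that position, the blind forecast that the transition state would be central holds: judged by how far the bond changes have come, the transition state is central.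

For the height of the saddle point the calculation gives a barrier of 45.4 kcal/mol in electronic energy above the complex of the two partners at B3LYP-D3(BJ)/def2-SVP in the gas phase. Beside it, on the same geometries, the calculation gives a barrier of 42.4 kcal/mol in electronic energy above the complex of the two partners at ωB97M-V/def2-TZVP//B3LYP-D3(BJ)/def2-SVP in the gas phase. On the height, the blind forecast of 44.0 kcal/mol for the barrier in electronic energy above the complex of the two partners at B3LYP-D3(BJ)/def2-SVP in the gas phase came out 1.4 kcal/mol too low, which counts as a hit.

Beyond the saddle point the same two contacts are the thing to watch again: 74% into the stretch of the path in which the bonds change, the electronic energy at B3LYP-D3(BJ)/def2-SVP in the gas phase stands at 40.9 kcal/mol above the complex of the two partners; C9-O3 is 1.75 Å long (bond order 0.58), O1-C7 is 1.53 Å long (0.75).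

How are the two new bonds timed? For one of them, O1-C7 reaches half of its change at 49% of the stretch of the path in which the bonds change. For the other, C9-O3 reaches half of its change at 63% of that stretch. On the sequence, the blind forecast that O1-C7 would change before C9-O3 along the path has the numbers leaning in its favour: they put O1-C7 ahead, though not by enough on every measure for a firm call. On the form of the path, the forecast that the path would run in two stages does not hold: the path runs in one stage.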